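`CO[B:6](OC)[CH2:7][C:3](C(F)F)=[O:8]`

Start at the boron, B6, and you find two methoxy groups on it; its third bond runs to C7, a methylene carbon. What stands next to C7? The carbonyl carbon C3, which is double-bonded to O8 and carries a difluoromethyl group. You can follow all of this in the reaction as drawn: `CO[B:6](OC)[CH2:7][C:3](C(F)F)=[O:8]>>CO[B:6](OC)[O:8][C:3](C(F)F)=[CH2:7]`. The step drawn here, read from left to right, is a 1,3-shift of boron from carbon to oxygen in an alpha-boryl ketone. What do you get on the product side? A molecule whose boron is bound to three oxygens, two of them in methoxy groups and one of them O8. O8 is bonded to both B6 and C3, and the carbonyl group is gone. Which bond is new? B6-O8 forms. Which bond is lost? B6-C7 breaks. Now look between the two carbons: C7-C3 rises to a double bond, with C7 as its methylene end. Then look at the oxygen: C3-O8 drops to a single bond. What sits on C3 in the product? Three partners: O8, C7 and the carbon of the difluoromethyl group. And on C7? Two hydrogens and C3. By reaction energy is meant the difference between the reactant and the product, each at its lowest located minimum; only the level of the energy changes: the geometries are those of B3LYP-D3(BJ)/def2-SVP; all energies are electronic energies in the gas phase. For this step the calculation gives a reaction energy of -17.2 kcal/mol at M06-2X/def2-TZVP and of -13.4 kcal/mol at ωB97M-V/def2-TZVP: the reaction energy shifts by +3.8 kcal/mol. For this class (68 counted steps), the shift has a median of +2.8 kcal/mol, eight of ten from +2.5 kcal/mol to +3.6 kcal/mol; this step is among those counted and lies over that span. For a further step in this class, add 2.8 kcal/mol to its reaction energy at M06-2X/def2-TZVP to estimate the one at ωB97M-V/def2-TZVP, give or take 0.8 kcal/mol, as far as that span reaches from the median; what the margin covers is the shift's spread among the counted steps, not the error of either level. This step by the rule: -17.2 kcal/mol plus 2.8 kcal/mol comes to -14.4 kcal/mol, where ωB97M-V/def2-TZVP gives -13.4 kcal/mol, 1.0 kcal/mol away, outside the margin.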